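What does it cost this aryl radical to bond to its own allyl group? I write the reaction down as drawn: `C1CCN(c2c1cc(Cl)cc2Cl)C(=O)SCC(N(c1c(Cl)cc(C#N)c[c:2]1)C[CH:6]=[CH2:1])=O>>C(c1cc(c2[c:2](c1)[CH2:1][CH:6]CN2C(CSC(=O)N1c2c(cc(cc2Cl)Cl)CCC1)=O)Cl)#N`. I start on the left. C2 is the ring carbon with the open valence, and it carries no hydrogen. One neighbour of C2 bears the nitrogen. The other neighbour is a ring carbon with a hydrogen, and the cyano group stands on the next carbon along. A chlorine sits on the other side of the nitrogen-bearing carbon. The nitrogen holds the allyl group and a carbonyl group, and a sulfur chain runs on from that carbonyl. In the allyl group, C1 is the methylene end and C6 is its inner partner. Now the right side. One new bond appears: C1-C2 forms. C1-C6 becomes single, and C6 carries the open valence in the product. Nothing else is drawn as made or broken. The drawing shows a closure of a six-membered ring by an aryl radical at an allyl group. I turn to the saddle point. How close do C1 and C2 stand there? And what has happened to C1-C6? I take the reactant as my reference, with C1-C6 measuring 1.32 Å at the reactant end of the path. The transition state shows C1-C2 of length 2.35 Å in the transition state, beside C1-C6 of length 1.34 Å in the transition structure. For comparison, the product has C1-C2 of length 1.51 Å at the product end, beside C1-C6 of length 1.49 Å in the path's last minimum. Now I need the energies, and I fix their terms: the scale is gas-phase free energy (Grimme's treatment of low modes, 298 K, 1 atm), from the path's first minimum. The source of the geometries and energies is OrbMol v2 (a neural network potential). How high is the climb? The computation shows a barrier that comes to 3.7 kcal/mol. And where does the product lie? The ring closure comes with a -38.1 kcal/mol reaction energy from the first minimum to the last. One starting conformer underlies the barrier. The potential was fitted to ωB97M-V/def2-TZVPD.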